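What can be read off the drawings before any energy is asked for? The diene `[CH2:2]=[CH:6][C:1](=[CH2:4])Cl` is a chain of four carbons, C2, C6, C1 and C4. C1 carries the chlorine, C6 carries only hydrogen, and both ends, C2 and C4, are methylene carbons. The partner `C[N:9]=[O:5]` has a methyl group on N9, and N9 is double-bonded to O5. In the product `C[N:9]1[CH2:2][CH:6]=[C:1](Cl)[CH2:4][O:5]1` these six atoms are joined in one ring. C2-N9 forms and C4-O5 forms. C2-C6 drops to a single bond, C1-C4 drops to a single bond, N9-O5 drops to a single bond, and C6-C1 rises to a double bond. The chlorine stays on C1, so it ends up on the new double bond, next to the carbon that is now bonded to oxygen. The transition state is the endo one, with the reacting atoms in a ring of six.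

How high should the climb be? The forecaster reasoned that the pi bond between nitrogen and oxygen is weak and polar, so the barrier should be low. It expected the chlorine on an inner carbon of the diene to add only a small increase. And how much energy should come out? The forecaster argued that a weak pi bond between nitrogen and oxygen and one carbon-carbon pi bond would be traded for two strong sigma bonds. It expected a ring of this size to cost little, so the reaction should release a large amount of energy.

Before a number means anything, its convention has to be known: energies are given in electronic energy at ωB97M-V/def2-TZVP//B3LYP-D3(BJ)/def2-SVP in the gas phase, unless something else is named, and a barrier is counted from the separated molecules. For this saddle point the calculation finds a barrier in electronic energy above the separated molecules at ωB97M-V/def2-TZVP//B3LYP-D3(BJ)/def2-SVP in the gas phase that comes to 13.5 kcal/mol. On the height of the climb, the blind forecast of 14.0 kcal/mol for the barrier in electronic energy above the separated molecules at ωB97M-V/def2-TZVP//B3LYP-D3(BJ)/def2-SVP in the gas phase lies 0.5 kcal/mol over the calculated value and counts as a hit. What lies on the far side? The ring closure ends with a reaction energy in electronic energy between the separate, relaxed molecules of the two sides at ωB97M-V/def2-TZVP//B3LYP-D3(BJ)/def2-SVP in the gas phase that comes to -35.9 kcal/mol. The blind forecast of -31.0 kcal/mol for the reaction energy in electronic energy between the separate, relaxed molecules of the two sides at ωB97M-V/def2-TZVP//B3LYP-D3(BJ)/def2-SVP in the gas phase lies 4.9 kcal/mol over the calculated value.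

Is that barrier the only one this saddle point can be given? Set side by side, with the saddle point and the minima on both sides kept as optimised at B3LYP-D3(BJ)/def2-SVP, the barrier in electronic energy above the separated molecules in the gas phase comes to 4.4 kcal/mol at B3LYP-D3(BJ)/def2-SVP, 10.7 kcal/mol at M06-2X/6-311+G(d,p), 9.2 kcal/mol at M06-2X/6-31G(d), 12.9 kcal/mol at ωB97X-D/def2-TZVP and 13.5 kcal/mol at ωB97M-V/def2-TZVP. How does each stand against the level of the geometry itself? Taken one by one, going from B3LYP-D3(BJ)/def2-SVP to M06-2X/6-31G(d)//B3LYP-D3(BJ)/def2-SVP, in electronic energy in the gas phase, raises the barrier, counted from the separated molecules, by 4.7 kcal/mol. With the other basis for that functional, going from B3LYP-D3(BJ)/def2-SVP to M06-2X/6-311+G(d,p)//B3LYP-D3(BJ)/def2-SVP, in electronic energy in the gas phase, raises the barrier, counted from the separated molecules, by 6.3 kcal/mol. Next, going from B3LYP-D3(BJ)/def2-SVP to ωB97X-D/def2-TZVP//B3LYP-D3(BJ)/def2-SVP, in electronic energy in the gas phase, raises the barrier, counted from the separated molecules, by 8.4 kcal/mol.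

What does a surrounding medium do? For toluene, going from the gas phase to a conductor-like polarizable continuum model of toluene at B3LYP-D3(BJ)/def2-SVP, in electronic energy, moves the barrier, counted from the separated molecules, by 0.7 kcal/mol, which counts as about the same, and going from the gas phase to the SMD (solvation model based on density) continuum model of toluene at B3LYP-D3(BJ)/def2-SVP, in electronic energy, moves the barrier, counted from the separated molecules, by 0.0 kcal/mol, which counts as about the same. For acetonitrile, going from the gas phase to a conductor-like polarizable continuum model of acetonitrile at B3LYP-D3(BJ)/def2-SVP, in electronic energy, raises the barrier, counted from the separated molecules, by 1.2 kcal/mol. In the second model of that solvent, going from the gas phase to the SMD (solvation model based on density) continuum model of acetonitrile at B3LYP-D3(BJ)/def2-SVP, in electronic energy, moves the barrier, counted from the separated molecules, by 0.3 kcal/mol, which counts as about the same.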